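`CCC[C:9]1=[C:7](OC)[CH2:8][O:4][C:2](=O)[CH2:5]1`

A propyl group sits on C9 and a methoxy group on C7, the two ends of the ring double bond. C9 is joined to the ring methylene C5 and C7 to the ring methylene C8. C5 is bonded to the carbonyl carbon C2, C8 to the ring oxygen O4, and O4 closes the ring onto C2. The step as drawn is `CCC[C:9]1=[C:7](OC)[CH2:8][O:4][C:2](=O)[CH2:5]1>>CCC[C:9]([C:7](OC)=[CH2:8])=[CH2:5].O=[C:2]=[O:4]`. The step drawn here, read from left to right, is a retro-hetero-Diels-Alder loss of carbon dioxide from a 3,6-dihydro-2-pyranone to a diene. C5-C2 and C8-O4 break, C5-C9 and C7-C8 rise to double bonds, C9-C7 drops to a single bond, and O4-C2 gains double-bond character.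

The forecaster reasoned that the two ring sigma bonds would be strong and that the gain from the second carbon-oxygen pi bond would arrive only late, so the step should be thermally demanding. The forecaster expected the methoxy group to bring the barrier down, on the mistaken premise that its oxygen lone pair should feed positive charge building at the allylic position while C8-O4 stretched; the group sits on C7, the middle carbon of the allyl unit, and resonance puts that charge only on the ends, C8 and C9. It thought the propyl group would add only slight stabilization. The forecaster judged that the new carbon-carbon pi bonds and the strong second pi bond of carbon dioxide would nearly balance the two sigma bonds lost, with a small net tendency downhill. It expected the two substituents to twist the diene and keep the gain small.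

Barriers are counted from the reactant at its lowest located minimum; unless something else is named they are given in electronic energy, in the gas phase, at ωB97M-V/def2-TZVP//B3LYP-D3(BJ)/def2-SVP. The calculation gives a barrier of 42.2 kcal/mol in electronic energy above the reactant at its lowest located minimum at ωB97M-V/def2-TZVP//B3LYP-D3(BJ)/def2-SVP in the gas phase. The blind forecast of 42.0 kcal/mol for the barrier in electronic energy above the reactant at its lowest located minimum at ωB97M-V/def2-TZVP//B3LYP-D3(BJ)/def2-SVP in the gas phase came out 0.2 kcal/mol too low, which counts as a hit.

The first correction to this bare figure is zero-point energy, which brings a barrier of 40.2 kcal/mol in electronic energy with zero-point energy above the reactant at its lowest located minimum at ωB97M-V/def2-TZVP//B3LYP-D3(BJ)/def2-SVP in the gas phase. Thermal terms enter next, and the saddle point then stands at a barrier of 40.0 kcal/mol in enthalpy above the reactant at its lowest located minimum at ωB97M-V/def2-TZVP//B3LYP-D3(BJ)/def2-SVP in the gas phase. The step next shows a barrier of 41.4 kcal/mol in free energy (harmonic, 1 atm) above the reactant at its lowest located minimum at ωB97M-V/def2-TZVP//B3LYP-D3(BJ)/def2-SVP in the gas phase. Going from electronic energy to free energy (harmonic, 1 atm) at B3LYP-D3(BJ)/def2-SVP in the gas phase moves the barrier, counted from the reactant at its lowest located minimum, by 0.8 kcal/mol, which counts as about the same. A change of standard state brings a barrier of 41.4 kcal/mol in free energy (harmonic, 1 M) above the reactant at its lowest located minimum at ωB97M-V/def2-TZVP//B3LYP-D3(BJ)/def2-SVP in the gas phase.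

The treatment of low modes after Grimme gives each vibration an entropy between that of a harmonic oscillator and that of a free rotor, closer to the rotor the softer the vibration, while zero-point energy and enthalpy stay harmonic. With this treatment the step has a barrier of 40.8 kcal/mol in free energy (low modes after Grimme, 1 atm) above the reactant at its lowest located minimum at ωB97M-V/def2-TZVP//B3LYP-D3(BJ)/def2-SVP in the gas phase. The change of standard state then yields a barrier of 40.8 kcal/mol in free energy (low modes after Grimme, 1 M) above the reactant at its lowest located minimum at ωB97M-V/def2-TZVP//B3LYP-D3(BJ)/def2-SVP in the gas phase.

The count may also start elsewhere, and the end of the path gives a barrier of 42.4 kcal/mol in electronic energy above the minimum at the reactant end of the path at ωB97M-V/def2-TZVP//B3LYP-D3(BJ)/def2-SVP in the gas phase.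

Now to where the step leads. The path has a reaction energy in electronic energy between the minima at the two ends of the path at ωB97M-V/def2-TZVP//B3LYP-D3(BJ)/def2-SVP in the gas phase that comes to -4.8 kcal/mol. It also has a reaction energy in electronic energy between the minima at the two ends of the path at B3LYP-D3(BJ)/def2-SVP in the gas phase that comes to -5.1 kcal/mol. The step shows a reaction energy in electronic energy between the separate, relaxed molecules of the two sides at ωB97M-V/def2-TZVP//B3LYP-D3(BJ)/def2-SVP in the gas phase that comes to -2.3 kcal/mol. The blind forecast of -4.0 kcal/mol for the reaction energy in electronic energy between the separate, relaxed molecules of the two sides at ωB97M-V/def2-TZVP//B3LYP-D3(BJ)/def2-SVP in the gas phase came out 1.7 kcal/mol too low, which counts as a hit.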